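`C[C@@H:9]1[S:7][CH:1]=[C:5]1C1OCCO1`

What has to be made and broken at S7-C9, S7-C1, C5-C9 and C1-C5 in `C[C@@H:9]1[S:7][CH:1]=[C:5]1C1OCCO1>>C/[CH:9]=[C:5](\C1OCCO1)[CH:1]=[S:7]`?

As drawn, from left to right, this step is a four-electron ring opening of a 2H-thiete.

Let us take this one bond at a time. The one bond that breaks is S7-C9, and its loss opens the ring. No new pair of atoms is joined; the other changes lie between atoms that are already neighbours. S7-C1 rises to a double bond. C5-C9 rises to a double bond. C1-C5 drops to a single bond.

Now the two molecules. The reactant contains a four-membered ring of one sulfur atom and three carbon atoms. In that ring, C9 carries a methyl group and a hydrogen and is a stereocentre, S7 links C9 to C1, and C1 carries a hydrogen and is double-bonded to C5. C5 carries a dioxolane ring.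

The product is an open-chain thioaldehyde, with S7 as a terminal atom on C1 and C1 attached to C5. C9 is now an alkene carbon bearing the methyl group and a hydrogen, and it is no longer a stereocentre. As drawn, the methyl group stands across C5-C9 on the same side as the dioxolane ring and on the opposite side from C1.

One set of geometries, optimised at B3LYP-D3(BJ)/def2-SVP, serves both levels; electronic energies in the gas phase are used throughout; a reaction energy is the difference between the reactant and the product, each at its lowest located minimum. This step's reaction energy reads -2.3 kcal/mol at M06-2X/def2-TZVP and -1.3 kcal/mol at ωB97M-V/def2-TZVP: a shift of +1.0 kcal/mol. For this class (106 counted steps), the median shift is +1.4 kcal/mol and eight of ten fall between +0.6 kcal/mol and +2.1 kcal/mol; this step, one of those counted, lies inside that span. For a further step in this class, the class's rule gives that step's reaction energy at ωB97M-V/def2-TZVP as the one at M06-2X/def2-TZVP plus 1.4 kcal/mol, allowing 0.8 kcal/mol (how far that span reaches from its median); that margin is on the change of level alone; a margin of more than half the median (0.8 kcal/mol on 1.4 kcal/mol) leaves the sign of the shift settled in eight cases of ten and its size open between +0.6 kcal/mol and +2.1 kcal/mol: what carries over is which way, not how far. Worked on this step, -2.3 kcal/mol plus 1.4 kcal/mol makes -0.9 kcal/mol; the calculation at ωB97M-V/def2-TZVP has -1.3 kcal/mol; the two values lie 0.4 kcal/mol apart, inside the margin; if the 1.4 kcal/mol is left out, the gap comes to 1.0 kcal/mol.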